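Student: When one saddle point is taken to other levels of theory, how far does its barrier differ from level to level?

Tutor: Let us take it slowly and start with the drawing, `C[S@:8](=[O:5])[S:3][CH2:1]c1ccc(Br)cc1>>C[S:8][OH:5].Brc1ccc([CH:1]=[S:3])cc1`. S8 carries a methyl group, the oxygen O5 on a double bond, and S3. S3 links S8 to C1, and C1 carries H1 and a phenyl ring with a bromine para to it. Reading across the arrow, H1-O5 forms, and H1-C1 and S3-S8 break. C1-S3 rises to a double bond, and S8-O5 drops to a single bond. As drawn, from left to right, this step is a syn elimination of a thiosulfinate over five centres, giving a thiocarbonyl compound and a sulfenic acid. At the saddle point the reacting atoms form a ring of five atoms: H1, C1, S3, S8 and O5. That saddle point and the minima on both sides were optimised at B3LYP-D3(BJ)/def2-SVP, and every other level here is a single point on those geometries.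

Three questions stand open. What does each other level do to the barrier, set against the level of the geometry? How high is the barrier at each level? And what does the reaction energy come to?

The level is B3LYP-D3(BJ)/def2-SVP in the gas phase and the energies are given in electronic energy, unless something else is named; a barrier is counted from the reactant at its lowest located minimum. Start with the shifts, one level at a time. In electronic energy in the gas phase, the change from B3LYP-D3(BJ)/def2-SVP to M06-2X/6-31G(d)//B3LYP-D3(BJ)/def2-SVP raises the barrier, counted from the reactant at its lowest located minimum, by 5.6 kcal/mol. The next level takes the same structures: in electronic energy in the gas phase, the change from B3LYP-D3(BJ)/def2-SVP to PBE0-D3(BJ)/def2-SVP//B3LYP-D3(BJ)/def2-SVP moves the barrier, counted from the reactant at its lowest located minimum, by 0.2 kcal/mol, which counts as about the same. The remaining level takes them as well: in electronic energy in the gas phase, the change from B3LYP-D3(BJ)/def2-SVP to ωB97M-V/def2-TZVP//B3LYP-D3(BJ)/def2-SVP raises the barrier, counted from the reactant at its lowest located minimum, by 10.8 kcal/mol.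

Now the barriers themselves, in the same order of levels. Level after level on the same structures (the saddle point and the minima on both sides, from B3LYP-D3(BJ)/def2-SVP), the barrier in electronic energy above the reactant at its lowest located minimum in the gas phase reads 15.2 kcal/mol at B3LYP-D3(BJ)/def2-SVP, 20.8 kcal/mol at M06-2X/6-31G(d), 15.0 kcal/mol at PBE0-D3(BJ)/def2-SVP and 26.0 kcal/mol at ωB97M-V/def2-TZVP.

That leaves the two sides of the step, the thiosulfinate `C[S@](=O)SCc1ccc(Br)cc1` on the left, and the sulfenic acid `CSO` with the thiocarbonyl compound `S=Cc1ccc(Br)cc1` on the right. Between them the calculation places a reaction energy between the separate, relaxed molecules of the two sides, in electronic energy at B3LYP-D3(BJ)/def2-SVP in the gas phase that comes to 12.8 kcal/mol. The next level brings a reaction energy between the separate, relaxed molecules of the two sides, in electronic energy at M06-2X/6-31G(d)//B3LYP-D3(BJ)/def2-SVP in the gas phase that comes to 11.4 kcal/mol. After it stands a reaction energy between the separate, relaxed molecules of the two sides, in electronic energy at PBE0-D3(BJ)/def2-SVP//B3LYP-D3(BJ)/def2-SVP in the gas phase that comes to 15.7 kcal/mol. The remaining level closes the series with a reaction energy between the separate, relaxed molecules of the two sides, in electronic energy at ωB97M-V/def2-TZVP//B3LYP-D3(BJ)/def2-SVP in the gas phase that comes to 19.1 kcal/mol.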